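Can you walk me through this step, starting from what sits at the atoms that react?

Gladly; start with the drawing, `CC(=O)[C:5]#[N+:4][O-:2].c1cncc([C:9]#[CH:3])c1>>CC(=O)[c:5]1[n:4][o:2][c:9](-c2cccnc2)[cH:3]1`, where C5 carries an acetyl group and C9 carries a pyridine ring, bonded through the ring carbon meta to the ring nitrogen. The step drawn here, read from left to right, is a 1,3-dipolar cycloaddition of a nitrile oxide to an alkyne.

The nitrile oxide, `CC(=O)[C:5]#[N+:4][O-:2]`, has the chain C5, N4, O2, with a triple bond C5-N4, a positive formal charge on N4 and a negative formal charge on O2. The alkyne, `[CH:3]#[C:9]c1cccnc1`, is terminal: C3 carries a hydrogen, and a triple bond joins it to C9. The product side holds one molecule, `CC(=O)[c:5]1[cH:3][c:9](-c2cccnc2)[o:2][n:4]1`, an isoxazole whose five-membered ring runs C5, N4, O2, C9, C3. Two bonds are new on this side: C5-C3 forms between the acetyl-bearing carbon and the hydrogen-bearing alkyne carbon, and O2-C9 forms between the oxygen and the pyridine-bearing carbon. Of the bonds between the labelled atoms, none is gone outright. C5-N4 and C3-C9, triple in the reactants, are drawn double in the ring, and the formal charges on N4 and O2 are gone.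

Electronic energies in the gas phase are used throughout; both levels are run on one set of geometries, from B3LYP-D3(BJ)/def2-SVP; by reaction energy is meant the difference between the separate, relaxed molecules of the two sides. The reaction energy of this step is -79.6 kcal/mol at B3LYP/def2-SVP, -85.4 kcal/mol at B3LYP-D3(BJ)/def2-SVP, a shift of -5.8 kcal/mol. Within the class, over 231 counted steps, shifts run from -8.5 kcal/mol to -5.4 kcal/mol in eight cases of ten, with a median of -7.0 kcal/mol; this step is among those counted and lies inside that span. Given a further step of the class, the class's rule gives that step's reaction energy at B3LYP-D3(BJ)/def2-SVP as the one at B3LYP/def2-SVP less 7.0 kcal/mol, allowing 1.6 kcal/mol (how far that span reaches from its median); the margin tells how well the one level can stand in for the other in this class, not how accurate either is. Applied to this step, the rule turns -79.6 kcal/mol into -86.6 kcal/mol (less 7.0 kcal/mol); the calculation at B3LYP-D3(BJ)/def2-SVP has -85.4 kcal/mol; the difference, 1.2 kcal/mol, is inside the margin.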